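Student: When the oxazol-2-yl group on the alkyne gives way to a trifluoromethyl group, what changes in its reaction with the sulfur compound?

Tutor: Which of the two new bonds meets that swap at the transition state? Start with the drawing. The oxazol-2-yl member is `CCC(=O)/[C:5](C)=[S+:4]/[O-:3].c1coc([C:2]#[CH:6])n1>>CCC(=O)[C@:5]1(C)[S:4][O:3][C:2](c2ncco2)=[CH:6]1`. The trifluoromethyl member takes `[CH:6]#[C:2]C(F)(F)F` in place of `[CH:6]#[C:2]c1ncco1`, and everything else stays as drawn. In both, C5-C6 and O3-C2 form and close a ring of five atoms through C5, S4, O3, C2 and C6. The group that varies sits on C2 itself, an atom that gains a bond. The other alkyne carbon, C6, carries hydrogen in both members. What does the swap do to the barrier, and what does it do to O3-C2, the bond that reaches the substituted atom?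

Take the barrier. What follows is electronic energy at ωB97M-V/def2-TZVP on geometries from B3LYP-D3(BJ)/def2-SVP in the gas phase, with each barrier counted from the separated molecules, wherever nothing else is named. In the calculation, from the trifluoromethyl member to the oxazol-2-yl member the barrier in electronic energy above the separated molecules at ωB97M-V/def2-TZVP//B3LYP-D3(BJ)/def2-SVP in the gas phase goes up by 1.4 kcal/mol, from 22.4 kcal/mol to 23.8 kcal/mol.

Now the transition states, member by member. By bond order is meant the Wiberg bond order in the IAO basis, by charge the IAO charge, at B3LYP-D3(BJ)/def2-SVP. The bond to ask about is O3-C2, whose carbon carries the group. In the oxazol-2-yl member, how does it stand against C5-C6? At the transition state of the oxazol-2-yl member, O3-C2 is less advanced than C5-C6. How evenly do the two bonds change across the pair? The calculation finds that the synchronicity at the transition state of the oxazol-2-yl member, 0.61, is smaller than that at the transition state of the trifluoromethyl member, 0.94. Where does each transition state stand on the path? Here the transition state is early in both members. Alongside that, the two members are about the same in the mean share of their change in bond order that the two forming bonds have made, the charge on C5 and the charge on C6, all at the transition state.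

Where does the step end? Followed to the product, the reaction energy in electronic energy between the separate, relaxed molecules of the two sides at ωB97M-V/def2-TZVP//B3LYP-D3(BJ)/def2-SVP in the gas phase for the trifluoromethyl member, -54.0 kcal/mol, is lower than that for the oxazol-2-yl member, -52.6 kcal/mol. What of the level used for the geometries? The computed result there is that the barrier in electronic energy above the separated molecules at B3LYP-D3(BJ)/def2-SVP in the gas phase for the trifluoromethyl member, 13.2 kcal/mol, and that for the oxazol-2-yl member, 13.3 kcal/mol, are about the same.

Back to the atoms of O3-C2. On the carbon end, the charge on C2 at the transition state of the trifluoromethyl member, -0.02 e, is more negative than that at the transition state of the oxazol-2-yl member, 0.02 e. On the oxygen end, the charge on O3 at the transition state of the trifluoromethyl member, -0.65 e, is more positive than that at the transition state of the oxazol-2-yl member, -0.70 e. Does the charge on O3 at the transition state go along with the barrier here? In this pair the lower barrier in electronic energy above the separated molecules at ωB97M-V/def2-TZVP//B3LYP-D3(BJ)/def2-SVP in the gas phase goes with the less negative charge on O3 at the transition state.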